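In `CC/[N:8]=[C:5](\C)[N:2](C)[C:9](=O)C(F)(F)F>>CC[N:8](/[C:5](C)=[N:2]/C)[C:9](=O)C(F)(F)F`, one bond has to be made, C9-N8, and one has to be broken, C9-N2. The step drawn here, read from left to right, is a 1,3-shift of an acyl group between the two nitrogens of an amidine. The reactant `CC/[N:8]=[C:5](\C)[N:2](C)[C:9](=O)C(F)(F)F` is an open chain with no ring, and C5 is its amidine carbon: it bears a methyl group and is joined to both nitrogens, by a double bond to N8 and by a single bond to N2. N8 bears an ethyl group and has no other substituent beyond C5. As drawn, that ethyl group stands on the same side of the C5-N8 double bond as the methyl group on C5, and on the opposite side from N2. N2 has three single bonds: to C5, to a methyl group and to C9. C9 is the carbonyl carbon of the acyl group; it bears the carbonyl oxygen and a trifluoromethyl group. Neither nitrogen bears a hydrogen. The atoms N2, C5 and N8 form a chain of three, so the acyl group passes from one end of that chain to the other. The ethyl group, the two methyl groups, the trifluoromethyl group and the carbonyl group are drawn alike on both sides. In the product `CC[N:8]([C:9](=O)C(F)(F)F)/[C:5](C)=[N:2]/C`, N2-C5 rises to a double bond and C5-N8 drops to a single bond. N8 now bears the ethyl group, C9 and C5, while N2 bears its methyl group and the double bond to C5, with that methyl group drawn on the opposite side from N8. On geometries from B3LYP-D3(BJ)/def2-SVP throughout: electronic energies in the gas phase, with barriers from the reactant at its lowest located minimum. Between B3LYP/def2-SVP and B3LYP-D3(BJ)/def2-SVP this step's barrier moves by -0.5 kcal/mol: from 21.6 kcal/mol to 21.1 kcal/mol. Its class, 68 steps computed alike, has a median of -0.2 kcal/mol for that change, with eight of ten from -1.0 kcal/mol to +0.8 kcal/mol: this step lies inside that span. The class's median move, -0.2 kcal/mol, is small: what counts on a next step of this class computed alike is the allowance: the barrier at B3LYP/def2-SVP with the median added came within 1.0 kcal/mol of the barrier at B3LYP-D3(BJ)/def2-SVP in eight of ten or more of these steps. For this step the sum is 21.4 kcal/mol and the barrier at B3LYP-D3(BJ)/def2-SVP 21.1 kcal/mol: 0.3 kcal/mol apart, within the allowance; without the median added the miss is 0.5 kcal/mol; this step is one of the 68 steps counted.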